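`O=[C:4]1[O:1][CH2:9][C@H:7]1c1ccccn1>>O=[C:4]=[CH:7]c1ccccn1.[O:1]=[CH2:9]`

`O=[C:4]1[O:1][CH2:9][C@@H:7]1C(F)(F)F>>O=[C:4]=[CH:7]C(F)(F)F.[O:1]=[CH2:9]`

Taken from left to right as drawn, the one reaction is a [2+2] cycloreversion of a beta-lactone to a ketene and a carbonyl compound and so is the other.

One group separates the two structures: C7 carries a pyridine ring, bound through the ring carbon next to nitrogen, in the 2-pyridyl member, and a carbon with three fluorines in the trifluoromethyl member. The left-hand side of each reaction holds one molecule, a four-membered ring of O1, C4, C7 and C9, in which C4 bears an oxygen outside the ring and C9 is a methylene carbon. The right-hand side holds two molecules: a ketene, whose carbons are C4 and C7, and formaldehyde, made up of O1 and C9. Two bonds of the ring are gone on the right in both members: C7-C9 breaks and O1-C4 breaks. The right-hand side has two double bonds that the left-hand side lacks: C7-C4 rises to a double bond, and C9-O1 rises to a double bond. The changed group sits directly on C7, an atom whose bonds change, on both sides. On the left, its C7 is a ring atom bonded to C4 and C9; on the right, its C7 is the end carbon of the ketene, doubly bonded to C4.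

Reactants and products keep the structures optimised at B3LYP-D3(BJ)/def2-SVP, where their harmonic frequencies are computed as well; right-hand side less left-hand side, taken between the separate, relaxed molecules of the two sides: that is either member's reaction energy; which member has the lower, that is the more negative, reaction energy is said only for differences above 1.0 kcal/mol; neither the level nor the medium changes: each number is a reaction energy at B3LYP-D3(BJ)/def2-SVP in the gas phase; zero-point correction means adding, for each molecule, the energy that its harmonic vibrations keep at absolute zero. The 2-pyridyl member has a reaction energy of 32.2 kcal/mol in electronic energy, the trifluoromethyl member one of 36.1 kcal/mol: a difference of 3.9 kcal/mol, and the 2-pyridyl member lies lower. The reaction energies in the zero-point-corrected energy are 26.7 kcal/mol (the 2-pyridyl member) and 30.3 kcal/mol (the trifluoromethyl member), so that the 2-pyridyl member lies 3.6 kcal/mol lower. On paper, the trifluoromethyl member's reaction forwards and the 2-pyridyl member's backwards add up to an exchange, whose energy is the trifluoromethyl member's reaction energy less the 2-pyridyl member's. From electronic energy to the zero-point-corrected energy, -5.5 kcal/mol is the shift of the 2-pyridyl member's reaction energy and -5.8 kcal/mol that of the trifluoromethyl member's; the difference was +3.9 kcal/mol and becomes +3.6 kcal/mol: a change of 0.3 kcal/mol. The count for this class covers 170 pairs built from 138 reactions: one reaction energy shifts by 5.2 kcal/mol and a pair's difference by 0.3 kcal/mol (median sizes); in eight pairs out of ten the difference changes by 0.6 kcal/mol at most; a lower member is named in electronic energy in 136 pairs; in the zero-point-corrected energy that member stays lower in 128, gives way in none, and the call is too close in 8; this pair is part of that count. Looking ahead to the next pair of this class, estimate the difference in the zero-point-corrected energy by the one in electronic energy; eight times out of ten the two lie within 0.6 kcal/mol; of the 136 ranked pairs the ranking survives in 128; single reaction energies are shifted at least twice as much, 5.2 kcal/mol against 0.3 kcal/mol in the median; the counts compare one setting with the other and give no verdict on the harmonic treatment. In this pair the difference changes by 0.3 kcal/mol, within the rule's 0.6 kcal/mol; the 2-pyridyl member stays the lower member, in electronic energy and in the zero-point-corrected energy.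

How often such an estimate holds was counted on some computed cases of the class; for further cases it may hold less often.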